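Methyl groups sit on two of the three nitrogens of `C/[N:5]=[N+:2](\C)[N-:6]C(=O)C(F)(F)F`, N5 and N2, and the third, N6, carries a trifluoroacetyl group; both alkyne carbons of `FC(F)(F)[C:8]#[C:7]C(F)(F)F`, C7 and C8, carry a trifluoromethyl group. The product of the two is `C[N:5]1[N:2](C)[N:6](C(=O)C(F)(F)F)[C:7](C(F)(F)F)=[C:8]1C(F)(F)F`. As drawn, from left to right, this step is a 1,3-dipolar cycloaddition of an azimine to an alkyne. The azimine is an open chain of three nitrogens, with N2 in the middle. As drawn, N5 is joined to N2 by a double bond, and N2 to N6 by a single bond. The formal charges lie on the chain: plus on N2, minus on N6. N5 is the neutral end, and its one substituent is the methyl group. N6, the negative end, is bonded to the carbonyl carbon of the trifluoroacetyl group, whose oxygen and trifluoromethyl group take no part in the bond changes. The methyl group on N2 takes no part in them either. The alkyne is symmetrical as drawn: C7 and C8 are joined by a triple bond, and each bears one trifluoromethyl group. The two ends of the chain add across the alkyne: N5 bonds to C8, and N6 bonds to C7. These are the two bonds that form, and no bond breaks. N5-N2 drops to a single bond, and C8-C7, a triple bond as drawn, is a double bond in the product. N2-N6 is drawn single on both sides. The new ring has five atoms, N5, N2, N6, C7 and C8, and carries no formal charge; each of its nitrogens bears its original substituent, and each of its carbons its trifluoromethyl group. Barriers from the complex of the two partners, in electronic energy, in the gas phase, on geometries optimised at B3LYP-D3(BJ)/def2-SVP. From the separated molecules this step's barrier at B3LYP-D3(BJ)/def2-SVP reads -0.4 kcal/mol: the minus sign means that the saddle point lies below them; they first bind to a complex 10.4 kcal/mol below them, and from that complex the barriers here are counted. The depth of the complex is no sharp number here: in a double-zeta basis close partners borrow each other's basis functions, and that lowers both the complex and the transition state by a few kcal/mol against the separated molecules. 10.0 kcal/mol at B3LYP-D3(BJ)/def2-SVP, 12.0 kcal/mol at B3LYP-D3(BJ)/def2-TZVP: this step's barrier moves by +2.0 kcal/mol between the two. The 304 steps of its class computed alike show +2.2 kcal/mol in the median for that change, eight of ten between +1.6 kcal/mol and +2.8 kcal/mol: this step lies inside that span. For a next step of this class computed alike: add the class's median to the barrier at B3LYP-D3(BJ)/def2-SVP and allow for 0.6 kcal/mol: in eight of ten or more of these steps the sum lay that near the barrier at B3LYP-D3(BJ)/def2-TZVP. For this step too the sum came within the allowance: 12.2 kcal/mol, 0.2 kcal/mol from its barrier at B3LYP-D3(BJ)/def2-TZVP; with nothing added the two barriers lie 2.0 kcal/mol apart; this step is one of the 304 steps counted.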